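Read from `C1CC1[N+:1](=[CH2:3])[O-:4].N#CC[CH:6]=[CH2:7]>>N#CC[C@H:6]1[O:4][N:1](C2CC2)[CH2:3][CH2:7]1`, the bonds to be made are C3-C7 and O4-C6. Nothing has to be broken outright. C3-N1 drops to a single bond, and C7-C6 drops to a single bond. The N1-O4 bond is drawn single on both sides.

As drawn, from left to right, this step is a 1,3-dipolar cycloaddition of a nitrone to an alkene.

Take the nitrone, `C1CC1[N+:1](=[CH2:3])[O-:4]`, atom by atom. Its three reacting atoms stand in a row: C3, N1 and O4. C3 is a plain methylene end, carrying two hydrogens and bonded to N1. N1 carries the formal positive charge and O4 the formal negative one. A cyclopropyl group sits on N1, attached through one of its ring carbons, and none of the bonds of that three-membered ring is among those that change.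

The alkene, `N#CC[CH:6]=[CH2:7]`, brings C6 and C7. C7 is a terminal methylene end with two hydrogens. C6 carries one hydrogen and a cyanomethyl group: a methylene carbon bonded to C6, with the cyano group on its far side. The cyano group therefore stands next to C6's neighbour and is attached to no reacting atom. Its carbon-nitrogen triple bond is drawn unchanged on both sides of the arrow.

The two new bonds differ in what they join. C3-C7 links two methylene ends, each carrying only hydrogens and one other heavy atom. O4-C6 links the nitrone oxygen to the alkene carbon that bears the cyanomethyl group.

The product is `N#CC[C@H:6]1[O:4][N:1](C2CC2)[CH2:3][CH2:7]1`. Going round its five-membered ring, the atoms are O4, N1, C3, C7 and C6, and the ring closes through the C6 to O4 link. The formal charges on N1 and O4 are gone from the drawing. N1 now carries O4, C3 and the cyclopropyl group. C3 and C7 are neighbouring methylene groups in the ring. C6 carries O4, C7, the cyanomethyl group and one hydrogen, and it is drawn as a stereocentre.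

The transition state has the endo shape, and there the reacting atoms form a ring of five atoms.

How far a bond has come means the share that it has made of its change in Wiberg bond order between the path's two ends; energies are electronic, at B3LYP-D3(BJ)/def2-SVP, in the gas phase, counted from the complex of the two partners. 13.8 kcal/mol up to the saddle point, -23.7 kcal/mol from end to end of the path. At the saddle point C3-C7 measures 2.13 Å (bond order 0.44) and O4-C6 measures 2.12 Å (bond order 0.34). There the two forming bonds have come 40% of their way on the mean; in its class, 415 steps computed alike, the median is 39% and eight of ten lie between 30% and 42%: this step lies inside that span. Cut in two at their median reaction energy, -20.9 kcal/mol, these steps part so: the more downhill half has its saddle points at a median of 37%, the other half at 41%: in this class the bonds have come less far at the saddle points of the more downhill steps; this step is of the more downhill half. Three classes computed alike, in the order of their median reaction energies, each with that median and with the median of how far the bonds have come at its saddle points: a 1,3-dipolar cycloaddition of an azomethine imine to an alkyne, 57 steps: -58.7 kcal/mol, 24%; this step's class, 415 steps: -20.9 kcal/mol, 39%; a cheletropic loss of carbon monoxide from a cyclic ketone to a diene, 333 steps: +28.4 kcal/mol, 58%. Eight of ten or more of the steps of this step's class keep within 9 points of its median; allow for as much on a next step of the class; less far the more downhill that next step is.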